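`CS[C:7]([O:9][CH2:4][C:2](OC(F)(F)F)=[CH2:6])=[S:5]`

Start with the ring of atoms in which the bonds change: S5, C7, O9, C4, C2 and C6, six in all. Drawn out, the step is `CS[C:7]([O:9][CH2:4][C:2](OC(F)(F)F)=[CH2:6])=[S:5]>>CS[C:7](=[O:9])[S:5][CH2:6][C:2](OC(F)(F)F)=[CH2:4]`. The step drawn here, read from left to right, is a concerted [3,3] rearrangement of an O-allylic thiono compound to the S-allylic thiolo compound.

In the starting material those six atoms form an open chain: S5 is double-bonded to C7, C7 is joined to O9, O9 to C4 and C4 to C2, and C2 is double-bonded to C6. Reading across to the product, S5-C6 forms and O9-C4 breaks. C7-O9 rises to a double bond and S5-C7 drops to a single bond. C4-C2 rises to a double bond and C2-C6 drops to a single bond. Two groups stay on the ring atoms as spectators in the drawing: C2 carries an oxygen that bears the trifluoromethyl group, and C7 carries a sulfur that bears a methyl group.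

The bond orders are of Wiberg's kind, in the IAO basis and the charges are IAO charges, at B3LYP-D3(BJ)/def2-SVP.

How far apart are S5 and C6 at the saddle point, and how stretched is O9-C4? How far has each bond come? Does O9 pick up charge as it lets go of C4? Where between reactant and product does the saddle point lie?

The optimised structure at the saddle point has lengths of 2.54 Å for S5-C6 and 1.90 Å for O9-C4 at the transition state. For comparison, the path starts with O9-C4 at 1.44 Å at the reactant end of the path and finishes with S5-C6 at 1.84 Å at the product end of the path. In terms of progress, S5-C6 stands at 33% of its change in bond order at the transition state, and O9-C4 stands at 52% of its change in bond order. At the transition state, S5-C6 is less advanced than O9-C4. On average the two forming and breaking bonds stand at 43% of their change in bond order at the transition state. The calculation also reports a synchronicity of 0.77 at the transition state. On the C7 side of the ring, the saddle point has a bond order of 1.42 for C7-O9 at the transition state beside a bond order of 1.36 for S5-C7.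

On the charge question, O9 carries a charge of -0.30 e on O9 at the reactant end of the path, set against a charge of -0.38 e on O9 at the transition state.

As for position, the transition state is central, and the path runs in one stage.

That leaves the cost of the step and where it ends. For the energies, the level is ωB97M-V/def2-TZVP//B3LYP-D3(BJ)/def2-SVP in the gas phase and the energies are given in electronic energy, unless something else is named; a barrier is counted from the minimum at the reactant end of the path. This step's numbers are for its boat transition state. The calculation puts the step at a barrier above the minimum at the reactant end of the path, in electronic energy at ωB97M-V/def2-TZVP//B3LYP-D3(BJ)/def2-SVP in the gas phase that comes to 33.7 kcal/mol. The step closes with a -12.4 kcal/mol reaction energy between the minima at the two ends of the path, in electronic energy at ωB97M-V/def2-TZVP//B3LYP-D3(BJ)/def2-SVP in the gas phase.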